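The reactant `Fc1c(F)c(F)c([CH:9]2[CH:6]=[CH:4][CH:7]=[CH:8]2)c(F)c1F` is a five-membered carbon ring with two double bonds and one saturated carbon, C9. That carbon bears the hydrogen H9 and, beside it, a pentafluorophenyl group. Its two neighbours in the ring are C6 and C8, each an end of the diene. In the product `Fc1c(F)c(F)c([C:9]2=[CH:6][CH:4]=[CH:7][CH2:8]2)c(F)c1F` the hydrogen sits on C8, and C9 has become a double-bond carbon that still carries the fluorinated ring.

Which bonds have to change? H9-C9 breaks and H9-C8 forms. Of the ring bonds, C9-C6 rises to a double bond, and so does C4-C7. C6-C4 drops to a single bond, and so does C7-C8. The labelled reaction is `Fc1c(F)c(F)c([C@@H:9]2[CH:6]=[CH:4][CH:7]=[CH:8]2)c(F)c1F>>Fc1c(F)c(F)c([C:9]2=[CH:6][CH:4]=[CH:7][CH2:8]2)c(F)c1F`.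

What would one expect from the structures alone? The forecaster pictured a pericyclic hydrogen shift through one cyclic transition state with H9 bridging C9 and C8. It reasoned that a hydrogen handed over within a single cyclic array should leave one carbon and reach the other in concert, and that the path should show no intermediate. The forecaster argued that the aryl group could conjugate with the diene only in the product, so the step should be downhill. The forecaster inferred that this should move the transition state toward the reactant side. The same conjugation was expected to trim the barrier. The forecaster thought that the fluorinated ring should also make the hydrogen easier to loosen from C9, since it would stabilise negative character on the carbon framework. The forecaster judged that neither effect would be large.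

Two conventions come before the path is followed. On energies, unless something else is named, an energy here is an electronic energy at B3LYP-D3(BJ)/def2-SVP in the gas phase, and a barrier is counted from the minimum at the reactant end of the path. On bonding, bond orders are Wiberg bond orders in the IAO basis.

Where does the hydrogen stand on the way up? 25% into the stretch of the path in which the bonds change, the electronic energy at B3LYP-D3(BJ)/def2-SVP in the gas phase stands at 17.1 kcal/mol above the minimum at the reactant end of the path; H9-C8 is 1.60 Å long (bond order 0.14), H9-C9 is 1.16 Å long (0.72).

Where along this stretch is the top? The transition state comes at 48% of the stretch of the path in which the bonds change. On that position, the blind forecast that the transition state would be early does not hold: judged by how far the bond changes have come, the transition state is central.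

How high is the top? The path crosses a 23.6 kcal/mol barrier in electronic energy above the minimum at the reactant end of the path at B3LYP-D3(BJ)/def2-SVP in the gas phase. A single-point energy on the same geometries yields a 25.0 kcal/mol barrier in electronic energy above the minimum at the reactant end of the path at ωB97M-V/def2-TZVP//B3LYP-D3(BJ)/def2-SVP in the gas phase. As for the height, the blind forecast of 24.0 kcal/mol for the barrier in electronic energy above the minimum at the reactant end of the path at B3LYP-D3(BJ)/def2-SVP in the gas phase lies 0.4 kcal/mol over the calculated value and counts as a hit.

What about the sequence of the two bonds to hydrogen? In the calculation, H9-C9 is half changed at 48% of the stretch of the path in which the bonds change, and H9-C8 is half changed at 52% of that stretch. The blind forecast that the two bonds would change together along the path is left without a verdict here.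

What is left to look at near the product end is the hydrogen's distance to each carbon. 97% into the stretch of the path in which the bonds change, the electronic energy at B3LYP-D3(BJ)/def2-SVP in the gas phase stands at 2.1 kcal/mol above the minimum at the reactant end of the path; H9-C8 is 1.13 Å long (bond order 0.84), H9-C9 is 1.86 Å long (0.04).

Does the path have any break in it? Regarding its shape, the blind forecast that the path would run in one stage holds: along the path the bonds change in one stage.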